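`O=[N+]([O-])[C@H]1[C@H](C(F)(F)F)[C@@H:4]2[CH:7]=[CH:8][C@H:5]1[N:2]=[N:6]2`

Bonds to account for: C5-N2 and N6-C4, in `O=[N+]([O-])[C@H]1[C@H](C(F)(F)F)[C@@H:4]2[CH:7]=[CH:8][C@H:5]1[N:2]=[N:6]2>>O=[N+]([O-])[C@H]1[C@H](C(F)(F)F)[CH:4]=[CH:7][CH:8]=[CH:5]1.[N:2]#[N:6]`. The step drawn here, read from left to right, is a retro-Diels-Alder loss of dinitrogen from the bridged adduct of an azine and an alkene or allene. Note to self on the reactant: it is a bicycle with two bridgehead carbons, C4 and C5, each carrying one hydrogen, and three two-atom bridges between them. One bridge is the nitrogen pair, with C5-N2 and N6-C4 at its ends and N2 doubly bonded to N6. Another is the alkene pair, with C4-C7 and C5-C8 single and C7-C8 double. The remaining bridge is a saturated pair of carbons, each with one hydrogen: the carbon bonded to C4 carries the trifluoromethyl group, and the carbon bonded to C5 carries the nitro group. Every ring in the bicycle has six members. Both C5-N2 and N6-C4 break, and N2 and N6 leave as dinitrogen: N2-N6 rises to a triple bond. The organic product is a single six-membered carbon ring. New in it are two double bonds: C4-C7 rises to a double bond, C5-C8 rises to a double bond, and C7-C8 drops to a single bond. C4 and C5 now each bear one hydrogen and a double bond in place of the bond to nitrogen. The class here is one where one molecule passes through the saddle point; the barriers stand above the reactant at its lowest located minimum, and B3LYP-D3(BJ)/def2-SVP, gas phase, supplied energies, geometries and harmonic frequencies. At absolute zero the vibrations still hold energy, the zero-point energy; its change up to the saddle point corrects the electronic barrier. On this step a correction of -1.7 kcal/mol links the electronic barrier, 5.5 kcal/mol, to the barrier with zero-point energy, 3.8 kcal/mol. -1.9 kcal/mol is the median correction over 562 of the class's steps, and -2.0 kcal/mol to -1.7 kcal/mol holds four in five of them; the step told here lies at the upper end of that range. Take 1.9 kcal/mol off a further step's electronic barrier to estimate its barrier with zero-point energy; of the class's counted steps at least four in five lay within the margin, 0.2 kcal/mol. What the median correction gives here, 3.6 kcal/mol, misses the computed 3.8 kcal/mol by 0.2 kcal/mol: inside the margin.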